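The bond to make in `N/[N:9]=[C:1](N)/[C:3](O)=[CH:6]\N>>N[N:9]1[C:1](N)=[C:3](O)[C@H:6]1N` is C6-N9, and C1-N9 and C3-C6 are the two bonds to take from double to single. Steps of two public data sets, computed anew, with the same pattern of forming, breaking and order-changing bonds between the same elements make up its class. What do you start from? The reactant, `N/[CH:6]=[C:3](O)\[C:1](N)=[N:9]\N`, is an open chain with two double bonds, and its reacting atoms are linked in the sequence N9, C1, C3, C6. What sits on those atoms? N9 is doubly bonded to C1 and carries an amino group. C1 carries a second amino group and is singly bonded to C3. C3 carries a hydroxyl group and is doubly bonded to C6. C6, at the other end of the chain, carries a hydrogen and a third amino group. So which ends have to meet? N9 and C6, the two termini of the sequence, and C6-N9 is the new bond between them. Does anything break outright? No: every atom stays attached to its neighbours, and no hydrogen moves from one atom to another. What happens to the link in the middle? C1-C3 rises to a double bond, C1-N9 drops to a single bond, and C3-C6 drops to a single bond. At the saddle point the reacting atoms form a ring of four atoms. And what do you end up with? The product, `N[C:1]1=[C:3](O)[C@@H:6](N)[N:9]1N`, has a new four-membered ring with its one double bond between C1 and C3. N9 now bears its amino group and two ring bonds, and C6, a stereocentre as drawn, bears its hydrogen, its amino group and two ring bonds. Barriers from the minimum at the reactant end of the path, in electronic energy, in the gas phase, on geometries optimised at B3LYP-D3(BJ)/def2-SVP. 52.0 kcal/mol at M06-2X/def2-TZVP, 50.5 kcal/mol at ωB97M-V/def2-TZVP: this step's barrier moves by -1.5 kcal/mol between the two. For that change the class's median is -1.6 kcal/mol over 261 steps computed alike; eight of ten lie between -2.2 kcal/mol and -1.2 kcal/mol; this step lies inside that span. What to allow for on a next step of this class computed alike: 0.6 kcal/mol around the barrier at M06-2X/def2-TZVP with the class's median added, as in eight of ten or more of these steps. For this step too the sum came within the allowance: 50.4 kcal/mol, 0.1 kcal/mol from its barrier at ωB97M-V/def2-TZVP; with nothing added the two barriers lie 1.5 kcal/mol apart; this step is one of the 261 steps counted.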